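What exactly is on the page? The step as drawn is `FC(F)(F)c1cccc([C:2]#[N+:9][N-:5][C:6](C(F)(F)F)=[CH2:4])c1>>FC(F)(F)c1cccc([C:2]2=[N:9][N:5]=[C:6](C(F)(F)F)[CH2:4]2)c1`. Before anything else, the substituents need reading. C2, at one end of the chain, carries an aryl ring, which itself bears a trifluoromethyl group in the meta position. C4, at the other end, is a methylene end with two hydrogens and no further group. Its neighbour C6 holds a second trifluoromethyl group and is bonded to N5. Between N5 and C2 stands N9. Formal charges are drawn on the left, positive on N9 and negative on N5; the right side has none.

As drawn, from left to right, this step is a 1,5-electrocyclisation of an N-vinyl nitrile imine.

What has to happen? C2-C4 forms, and that is the one new bond in the drawing. Nothing is drawn as breaking. The product holds a five-membered ring. In the same step, C6-C4 drops to a single bond and N5-C6 rises to a double bond, while C2-N9 is drawn triple on the left and double on the right. That leaves several things open. Is there a pause on the way? How far has the new bond come at the saddle point? Do the atoms that meet change in charge? How high is the climb, and where does it end?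

The saddle point has a single imaginary frequency of 449i cm-1. As for a pause, the path runs in one stage.

How long is the new bond there? The optimised structure has C2-C4 measuring 2.38 Å at the transition state, and the ring closes with C2-C4 measuring 1.50 Å at the product end of the path. Length alone is one measure, and bond order is a second. By bond order is meant the Wiberg bond order in the IAO basis, by charge the IAO charge, at B3LYP-D3(BJ)/def2-SVP. The saddle point carries C2-C4 with a bond order of 0.34 at the transition state. C2-C4 stands at 29% of its change in bond order. And the bonds along the chain? The same structure has N5-C6 with a bond order of 1.33, C2-N9 with a bond order of 1.98 and C6-C4 with a bond order of 1.53. Where on the way from reactant to product does that place it? This is an early transition state.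

Now the two atoms that meet. The calculation starts them with C2 with a charge of 0.07 e at the reactant end of the path and C4 with a charge of -0.35 e. At the saddle point it has C2 with a charge of 0.06 e at the transition state and C4 with a charge of -0.36 e.

How high is the climb? Energies are given in free energy (low modes after Grimme, 1 M) at ωB97M-V/def2-TZVP//B3LYP-D3(BJ)/def2-SVP in the gas phase and a barrier is counted from the reactant at its lowest located minimum, unless something else is named. One functional alone is one opinion, so a careful reader asks for several on the same geometry. Level after level on the same structures (the saddle point and the minima on both sides, from B3LYP-D3(BJ)/def2-SVP), the barrier in free energy (low modes after Grimme, 1 M) above the reactant at its lowest located minimum in the gas phase reads 19.6 kcal/mol at B3LYP-D3(BJ)/def2-SVP, 17.8 kcal/mol at B3LYP-D3(BJ)/def2-TZVP, 18.7 kcal/mol at M06-2X/6-311+G(d,p), 19.2 kcal/mol at M06-2X/6-31G(d) and 14.7 kcal/mol at ωB97M-V/def2-TZVP.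

Does a surrounding continuum move the barrier? The barrier, counted from the reactant at its lowest located minimum, falls by 1.7 kcal/mol on the way from the gas phase into the SMD (solvation model based on density) continuum model of acetonitrile, at B3LYP-D3(BJ)/def2-SVP, in electronic energy. For the second medium, the barrier, counted from the reactant at its lowest located minimum, moves by 0.3 kcal/mol on the way from the gas phase into the SMD (solvation model based on density) continuum model of toluene, at B3LYP-D3(BJ)/def2-SVP, in electronic energy: the two values count as about the same.

Where does the step end? The path closes with a reaction energy of -47.1 kcal/mol between the reactant and the product, each at its lowest located minimum, in free energy (low modes after Grimme, 1 M) at ωB97M-V/def2-TZVP//B3LYP-D3(BJ)/def2-SVP in the gas phase.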